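At the reactant end of the path stands `C[Si-:2](C)[S@@H+:9]CCc1ccccc1F`. Silicon Si2 carries two methyl groups and the negative formal charge. Sulfur S9 carries the positive formal charge, the hydrogen H9 and a two-carbon chain, and that chain ends in a benzene ring with fluorine on the ring carbon next to the point of attachment. Si2 and S9 are bonded to each other, so H9 stands on one of two neighbouring atoms. At the product end stands `C[SiH:2](C)[S:9]CCc1ccccc1F`, in which the former H9 is bonded to Si2 and neither Si2 nor S9 carries a formal charge. Si2 has three neighbours at the reactant end, two methyl carbons and S9, and four at the product end, where H9 is the fourth; S9 has three neighbours at the reactant end and two at the product end.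

The step drawn here, read from left to right, is a shift of a hydrogen from sulfur to silicon in the Lewis adduct of a silylene with a single thiol molecule, the second half of the insertion into the S-H bond, computed in the gas phase.

Two bonds change as drawn: Si2-H9 forms and S9-H9 breaks. The methyl groups, the chain and the ring are drawn alike on both sides. Energies and positions along the path are matters for the calculation. For all that comes next, unless something else is named, barriers are counted from the minimum at the reactant end of the path and given in electronic energy, in the gas phase, at B3LYP-D3(BJ)/def2-SVP. By bond order is meant the Wiberg bond order in the IAO basis. The path runs in one stage.

Along the path, the atom to follow is H9, with its two neighbours Si2 and S9. At 49% of the stretch of the path in which the bonds change, the electronic energy at B3LYP-D3(BJ)/def2-SVP in the gas phase is 7.6 kcal/mol above the minimum at the reactant end of the path, with Si2-H9 at 1.83 Å (bond order 0.33), S9-H9 at 1.48 Å (0.63).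

Where does the transition state for the passage of H9 from S9 to Si2 lie? The transition state lies at 62% of the stretch of the path in which the bonds change. How high is the climb to it? The climb comes out as an 8.1 kcal/mol barrier in electronic energy above the minimum at the reactant end of the path at B3LYP-D3(BJ)/def2-SVP in the gas phase. Beside it stands a 12.0 kcal/mol barrier in electronic energy above the minimum at the reactant end of the path at ωB97M-V/def2-TZVP//B3LYP-D3(BJ)/def2-SVP in the gas phase. How far have the changes at H9 come at the transition state? Judged by how far the bond changes have come at the transition state, 55% on average (under 40% early, over 60% late), the transition state is central; the per cent of the stretch says where it lies on the way, which is another measure.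

Beyond the saddle point, the atoms to read are again H9, Si2 and S9. At 73% of the stretch of the path in which the bonds change, the electronic energy at B3LYP-D3(BJ)/def2-SVP in the gas phase is 7.3 kcal/mol above the minimum at the reactant end of the path, with Si2-H9 at 1.61 Å (bond order 0.64), S9-H9 at 1.73 Å (0.32). The path goes on beyond the point at 73% of that stretch: the energy there is still 62.0 kcal/mol above the minimum at the product end of the path. The step as a whole comes to a -54.7 kcal/mol reaction energy in electronic energy between the minima at the two ends of the path at B3LYP-D3(BJ)/def2-SVP in the gas phase.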